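Start with what you can read off the two sides of `C[C@@H:4]1[O:8][C:2](=O)[CH2:1][CH:5]=[C:9]1c1cccc(C(F)(F)F)c1>>C/[CH:4]=[C:9](\c1cccc(C(F)(F)F)c1)[CH:5]=[CH2:1].O=[C:2]=[O:8]`. C4 carries a methyl group and a hydrogen and is bonded to the ring oxygen O8. Its neighbour C9 carries a phenyl ring with a trifluoromethyl group in the meta position. C2, on the other side of O8, is a carbonyl carbon, and C1 is a methylene group between C2 and C5. C5 bears one hydrogen and is double-bonded to C9.

What kind of molecule is that, then? You are looking at a cyclic ester: C4, O8, C2, C1, C5 and C9 close a six-membered ring, and C5-C9 is the one double bond between carbons in that ring.

And what do you find on the right of the arrow? There are two molecules: carbon dioxide and an open chain of four carbons, C1, C5, C9 and C4.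

Which atoms leave the ring? C2 goes, with its carbonyl oxygen and with O8, and these three atoms make up the carbon dioxide. Which bonds must go for that unit to get free? You need to cut the two bonds that tie it to the carbon chain: C1-C2 breaks and C4-O8 breaks. O8-C2 rises to a double bond, which gives the carbon dioxide its second carbon-oxygen double bond.

Now look at the four carbons left behind. C1-C5 rises to a double bond, C4-C9 rises to a double bond, and C5-C9 drops to a single bond. The chain is therefore a diene, with a methylene end at C1, the methyl group on C4 and the aryl group on the inner carbon C9. C4 is a stereocentre in the reactant and an alkene carbon in the diene. Count the ring bonds and you will see that all six of them change.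

How high is the barrier to all of this?

Each number in a solvent rests on single points at the gas-phase geometries, in electronic energy at B3LYP-D3(BJ)/def2-SVP, and is set against the gas phase; the barrier is counted from the minimum at the reactant end of the path; up to 0.5 kcal/mol counts as about the same. For this step the calculation finds a barrier of 37.0 kcal/mol in the gas phase. With the conductor-like model, acetonitrile lowers the barrier by 2.1 kcal/mol; toluene lowers it by 1.0 kcal/mol. With SMD, acetonitrile lowers the barrier by 1.7 kcal/mol; toluene lowers it by 0.7 kcal/mol. Which of the two continuum models is used, the conductor-like one or SMD, moves the barrier by no more than 0.5 kcal/mol for either solvent. By charge is meant the IAO charge. The labelled atoms are C1, C2, C4, C5, C9 and O8, the ring atoms of the reactant as drawn: C1-C2 and C4-O8 break, C1-C5, C4-C9 and O8-C2 each rise to a double bond, and C5-C9 drops to a single bond. The labelled atoms bear about as much charge, whatever its sign, at the transition state as at the reactant end of the path. In every 100 steps computed alike whose labelled atoms bear about as much charge, signs aside, at the transition state, acetonitrile in the conductor-like model lowers the barrier in 46, raises it in 18 and leaves it about the same in 36: this step belongs to the 46 with the lower barrier; in SMD acetonitrile lowers this step's barrier.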